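`[CH2:7]=[O+:2][O-:3].O=C/[CH:9]=[CH:8]/c1ccco1>>O=C[C@H:9]1[O:3][O:2][CH2:7][C@@H:8]1c1ccco1`

`[CH2:7]=[O+:2][O-:3].CC/[CH:8]=[CH:9]/C=O>>CC[C@@H:8]1[CH2:7][O:2][O:3][C@H:9]1C=O`

The pair shown is made of two reactions of a single class: from left to right as drawn, a 1,3-dipolar cycloaddition of a carbonyl oxide to an alkene each time.

The single change between the two structures is the group on C8: the 2-furyl member carries a 2-furyl ring at that carbon, the ethyl member an ethyl group. On the left-hand side of each reaction stand two separate molecules. One is the carbonyl oxide, in which the methylene carbon C7 is doubly bonded to O2, and O2, with a formal positive charge, is singly bonded to O3, with a formal negative charge. The other is the alkene, with a double bond between C8 and C9 and a formyl group on C9. On the right-hand side of each reaction stands one molecule, a five-membered ring of C7, O2, O3, C9 and C8 with no formal charges. The right-hand side has two bonds that the left-hand side lacks: C7-C8 forms, and O3-C9 forms. C7-O2 drops to a single bond, and C8-C9 drops to a single bond. The changed group sits directly on C8, one of the atoms whose bonds change, on both sides: at an alkene carbon on the left, and at a ring carbon bonded to C7 and C9 on the right.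

The level B3LYP-D3(BJ)/def2-SVP and the gas phase are common to the four reaction energies; a reaction energy is, for both members, the difference between the separate, relaxed molecules of the two sides, left-hand side subtracted from right-hand side; lower means more negative or less positive, and a lower member is named only where the two differ by more than 1.0 kcal/mol; reactants and products keep the structures optimised at B3LYP-D3(BJ)/def2-SVP, where their harmonic frequencies are computed as well; the conditions behind a free energy are an ideal gas at 1 atm for each molecule, and 298.15 K; both reactions join two molecules into one; the entropy lost with the free motion of two molecules enters only the free energy, with a plus sign.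

For the reaction energy in electronic energy the calculation returns -56.6 kcal/mol for the 2-furyl member and -62.2 kcal/mol for the ethyl member; the difference comes to 5.6 kcal/mol, and the lower value belongs to the ethyl member.

In free energy, -39.8 kcal/mol is computed as the reaction energy of the 2-furyl member, -44.7 kcal/mol as that of the ethyl member; the ethyl member's reaction energy is the lower of the two, by 4.9 kcal/mol.

The ethyl member's reaction energy less the 2-furyl member's equals the energy of an exchange on paper, in which the ethyl member's reaction runs forwards and the 2-furyl member's backwards.

As the kind of energy changes, the 2-furyl member's reaction energy shifts by +16.8 kcal/mol, the ethyl member's by +17.5 kcal/mol; that takes the difference from -5.6 kcal/mol to -4.9 kcal/mol: a change of 0.7 kcal/mol.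

Within the class (196 counted pairs from 175 reactions), a reaction energy shifts by 17.9 kcal/mol in the median, a difference by 0.4 kcal/mol (sizes only); eight in ten differences change by 0.8 kcal/mol at most; ranking is possible in electronic energy for 136 pairs: in free energy the ranking comes out the same in 121, opposite in none, too close to call in 15; this pair was itself counted.

For a pair of the class that was not counted, the difference in electronic energy serves as the estimate in free energy, to within 0.8 kcal/mol eight times out of ten; the lower member stays the lower in 121 of 136 pairs that can be ranked; single reaction energies are shifted at least twice as much, 17.9 kcal/mol against 0.4 kcal/mol in the median; the 0.8 kcal/mol reflects how the differences scatter, not how accurate the harmonic treatment is.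

Carried over unchanged, this pair's difference would be off by 0.7 kcal/mol, within the 0.8 kcal/mol allowed; in electronic energy as in free energy, the lower reaction energy belongs to the ethyl member.

How often such an estimate holds was counted on some computed cases of the class; for further cases it may hold less often.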